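`COc1cccc([C:9]2=[CH:7][CH:5]=[CH:6][C@@H:1]2[SiH3:2])c1`

The bond to make is Si2-C9 and the bond to break is Si2-C1, and the drawn reaction carries those labels: `COc1cccc([C:9]2=[CH:7][CH:5]=[CH:6][C@@H:1]2[SiH3:2])c1>>COc1cccc([C@@:9]2([SiH3:2])[CH:7]=[CH:5][CH:6]=[CH:1]2)c1`. As drawn, from left to right, this step is a [1,5]-sigmatropic shift of a silyl group around a cyclopentadiene ring.

The starting molecule is a cyclopentadiene: a ring of five carbons holding two double bonds and one saturated carbon. Walk round it by label. C1 is the saturated carbon; it carries the silyl group and one hydrogen, and its neighbours in the ring are C9 and C6. C9 is joined to C7 by a double bond and carries the aryl group, a benzene ring with a methoxy group meta to the point of attachment. C7 is singly bonded to C5, C5 is joined to C6 by the other double bond, and C6 is singly bonded back to C1. C7, C5 and C6 each carry one hydrogen and no other group.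

The silicon moves between two neighbouring ring carbons, from C1 to C9, and keeps its three hydrogens. The Si2-C1 bond breaks and the Si2-C9 bond forms. In the same step the double bonds of the ring shift: C9-C7 drops to a single bond, C7-C5 rises to a double bond, C5-C6 drops to a single bond, and C1-C6 rises to a double bond.

The product is again a cyclopentadiene, with the saturated carbon now at C9. That carbon carries both the silyl group and the aryl group, and it has no hydrogen. Its ring neighbours are C7 and C1, each a carbon of a double bond with one hydrogen. C1 keeps its hydrogen and bears nothing else once the silicon has gone. The silyl group therefore leaves a carbon that bears hydrogen and arrives at the carbon that bears the aryl group. The methoxy group stays where it is on the benzene ring, and no bond of that ring is touched.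

Energies are electronic, at B3LYP-D3(BJ)/def2-SVP in the gas phase, counted from the minimum at the reactant end of the path; how far a bond has come means the share made of its change in Wiberg bond order between the path's two ends. The step has a barrier of 17.0 kcal/mol and a reaction energy of +7.4 kcal/mol. The saddle point in numbers: Si2-C9 2.16 Å (bond order 0.41) and Si2-C1 2.18 Å (bond order 0.41). On the mean the two forming and breaking bonds have come 53% of their way at the saddle point; the 152 steps of its class computed alike show a median of 51%, eight of ten between 49% and 54%: this step lies at the upper edge of that span, within a point of its end. Halved at the median of their reaction energies, +1.4 kcal/mol, these steps show a median of 50% at the saddle points of the half with the lower reaction energies and of 52% in the other half: in this class the bonds have come less far at the saddle points of the steps with the lower reaction energies; this step is of the half with the higher reaction energies. Three classes computed alike, in the order of their median reaction energies, each with that median and with the median of how far the bonds have come at its saddle points: a retro-Diels-Alder loss of dinitrogen from a 3,6-dihydropyridazine to a diene, 274 steps: -31.5 kcal/mol, 38%; a retro-Diels-Alder loss of an alkene from a bicyclooctadiene to an arene, 43 steps: -10.3 kcal/mol, 50%; this step's class, 152 steps: +1.4 kcal/mol, 51%. A next step of this step's class has 3 points to allow for around the class's median: eight of ten or more of its steps keep within that; less far the lower that next step's reaction energy.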